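`O=[c:3]1[o:1][c:7](-c2ccc(-c3cc(F)cc(F)c3)o2)[n:9][s:5]1>>O=[C:3]=[O:1].Fc1cc(F)cc(-c2ccc([C:7]#[N+:9][S-:5])o2)c1`

`O=[c:3]1[o:1][c:7](-c2ccc(Oc3ccccc3)o2)[n:9][s:5]1>>O=[C:3]=[O:1].c1ccc(Oc2ccc([C:7]#[N+:9][S-:5])o2)cc1`

Taken from left to right as drawn, the one reaction is a loss of carbon dioxide from a 1,3,4-oxathiazol-2-one to a nitrile sulfide and so is the other.

The 3,5-difluorophenyl member and the phenoxy member each start from one neutral molecule, a five-membered ring of O1, C3, S5, N9 and C7, and each end in two molecules. On the left-hand side, C3 carries a carbonyl oxygen outside the ring, and C7 is bonded to a furan carbon next to the furan oxygen. On the right-hand side stand carbon dioxide, which holds C3 and O1, and a furan bearing the open chain C7, N9, S5, with a formal positive charge on N9 and a formal negative charge on S5. The bonds C7-O1 and S5-C3 break, and the ring opens. No pair of atoms is newly joined; C3-O1 rises to a double bond, and C7-N9 stands as a triple bond on the right-hand side.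

The two members differ in one group, which stands on the second furan carbon next to the furan oxygen, so the furan ring lies between it and C7. In the 3,5-difluorophenyl member it is a phenyl ring bonded through carbon and bearing two fluorine atoms; in the phenoxy member it is a phenyl ring bonded through an oxygen atom. On each side of each reaction the group stands on no atom whose bonds change and next to none.

The reaction energies compared are electronic ones, for the gas phase; reaction energies are ranked with their signs, the more negative being the lower, and not ranked at 1.0 kcal/mol or less apart; the four numbers rest on the structures optimised at B3LYP-D3(BJ)/def2-SVP; for both members the reaction energy is taken between the separate, relaxed molecules of the two sides, right-hand side less left-hand side.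

At M06-2X/def2-TZVP the 3,5-difluorophenyl member shows a reaction energy of 17.4 kcal/mol, the phenoxy member one of 15.1 kcal/mol; the two differ by 2.3 kcal/mol, with the phenoxy member the lower.

At ωB97M-V/def2-TZVP, 22.2 kcal/mol is computed as the reaction energy of the 3,5-difluorophenyl member, 19.4 kcal/mol as that of the phenoxy member: a difference of 2.8 kcal/mol, and the phenoxy member lies lower.

Subtracting the 3,5-difluorophenyl member's reaction energy from the phenoxy member's gives the energy of a formal exchange: the phenoxy member's reaction forwards, the 3,5-difluorophenyl member's backwards.

The step from M06-2X/def2-TZVP to ωB97M-V/def2-TZVP changes the reaction energy of the 3,5-difluorophenyl member by +4.8 kcal/mol and that of the phenoxy member by +4.3 kcal/mol; with its sign, the difference is -2.3 kcal/mol before and -2.8 kcal/mol after the change, 0.5 kcal/mol apart.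

From 157 reactions of this class 189 pairs were formed and counted: this change of level shifts a reaction energy by 4.6 kcal/mol and the difference within a pair by 0.1 kcal/mol, median sizes; in eight pairs out of ten the difference changes by at most 0.2 kcal/mol; a lower member is named at M06-2X/def2-TZVP in 49 pairs; at ωB97M-V/def2-TZVP that member stays lower in 48, gives way in none, and the call is too close in 1; this pair is part of that count.

For one more pair from the class, carry the difference at M06-2X/def2-TZVP over unchanged; eight times out of ten the difference at ωB97M-V/def2-TZVP lies within 0.2 kcal/mol of that; in 48 of the 49 ranked pairs the lower member stays the same; one reaction energy alone shifts by 4.6 kcal/mol in the median, at least double the 0.1 kcal/mol of a difference; what is measured is the change of level, not the error of either level.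

Held against that rule, this pair's difference changes by 0.5 kcal/mol, outside the rule's 0.2 kcal/mol; at M06-2X/def2-TZVP as at ωB97M-V/def2-TZVP, the lower reaction energy belongs to the phenoxy member.

How often such an estimate holds was counted on some computed cases of the class; for further cases it may hold less often.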